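The ring to keep in view: at the saddle point of `c1ccc([C@H:9]([CH:8]=[CH2:4])[O:3][C:7]#[N:6])cc1>>c1ccc(/[CH:9]=[CH:8]\[CH2:4][N:6]=[C:7]=[O:3])cc1` the reacting atoms form a ring of six, running O3, C7, N6, C4, C8, C9 and back to O3. The step drawn here, read from left to right, is a [3,3]-sigmatropic rearrangement of an allylic cyanate or thiocyanate to an isocyanate or isothiocyanate.

Now the two ends, one at a time, straight from the drawings. The reactant, `[CH2:4]=[CH:8][C@H:9]([O:3][C:7]#[N:6])c1ccccc1`, is an allylic cyanate. Its C9 is a stereocentre and holds four different partners: a hydrogen, a phenyl ring, O3 and C8. O3 links C9 to the cyano group, where C7 is triple-bonded to N6, and N6 is the end of the chain. C8 and C4 make up the vinyl group on C9: C8 holds one hydrogen, and C4 is a methylene end with two.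

The product, `[O:3]=[C:7]=[N:6][CH2:4]/[CH:8]=[CH:9]\c1ccccc1`, is an isocyanate. Here N6 sits on C4, which is now a methylene carbon joined to C8 by a single bond. C7 stands between N6 and O3 with a double bond to each, and O3 is the chain end. C9 and C8 share a double bond and hold one hydrogen each. The phenyl ring stays on C9, and it is drawn cis to C4 across that double bond. C9 is no longer a stereocentre.

Bond by bond, then. N6-C4 forms, the one new bond. O3-C9 breaks, the one bond lost. These two bonds divide the six atoms into two three-atom chains, O3, C7, N6 on one side and C9, C8, C4 on the other. Inside each chain the bonds change order in the same step. C7-O3 rises to a double bond, and N6-C7 drops from a triple to a double bond. C9-C8 rises to a double bond, and C8-C4 drops to a single bond. C7 and C8 keep both of their neighbours throughout.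

What the reacting atoms bear is quickly noted. Of the six, C9 alone carries a carbon group outside the chains, the phenyl ring. C8 and C4 hold only hydrogens beyond their chain partners, and C7, O3 and N6 hold no hydrogens at all.

How far a bond has come means the share that it has made of its change in Wiberg bond order between the path's two ends; energies are electronic, at B3LYP-D3(BJ)/def2-SVP, in the gas phase, counted from the minimum at the reactant end of the path. 10.4 kcal/mol is the barrier, -34.0 kcal/mol the reaction energy. At the saddle point N6-C4 measures 2.58 Å (bond order 0.13) and O3-C9 measures 2.05 Å (bond order 0.33). 37%: so far, on the mean, the two forming and breaking bonds have come at the saddle point; over 162 steps of the class, computed alike, the median is 38%, and the middle eight tenths run from 34% to 41%: this step lies inside that span. Of these steps the half with a reaction energy of -29.8 kcal/mol or under has its saddle points at a median of 36%, the other half at 40%: in this class the bonds have come less far at the saddle points of the more downhill steps; this step is of the more downhill half. Its class beside two others computed alike, in the order of their median reaction energies; each gives that median and the median of how far the bonds have come at the saddle points: an allylboration of an aldehyde, 67 steps: -36.4 kcal/mol, 38%; this step's class, 162 steps: -29.8 kcal/mol, 38%; a loss of dihydrogen from a five-membered ring (a 1,4-elimination across the ring), 128 steps: +10.1 kcal/mol, 47%. In this step's class the bonds have come within 4 points of the class's median in eight of ten or more of the steps: so much to allow for on a next step of the class; less far the more downhill that next step is.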